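`CCO/[C:4](=[CH:2]\CCC[CH:5]=[CH2:1])[CH:9]=[CH2:3]`

The bonds to be made are C2-C5 and C3-C1, in the step `CCO/[C:4](=[CH:2]\CCC[CH:5]=[CH2:1])[CH:9]=[CH2:3]>>CCO[C:4]1=[CH:9][CH2:3][CH2:1][C@@H:5]2CCC[C@@H:2]21`. As drawn, from left to right, this step is an intramolecular Diels-Alder reaction.

The reactant, `CCO/[C:4](=[CH:2]\CCC[CH:5]=[CH2:1])[CH:9]=[CH2:3]`, carries its ethoxy group on C4. C4 is double-bonded to C2 and single-bonded to C9, and C9 is double-bonded to C3. From C2 a chain of three methylene groups runs to C5, and C5 is double-bonded to the methylene end C1.

No bond of the reactant breaks outright. C2-C4, C9-C3 and C5-C1 each drop to a single bond, and C4-C9 rises to a double bond. The product, `CCO[C:4]1=[CH:9][CH2:3][CH2:1][C@@H:5]2CCC[C@H:2]12`, holds a six-membered ring fused to a five-membered ring, and the ethoxy group stands on the double bond of the six-membered ring. In the product C2 is joined to C5, C5 to C1, C1 to C3, C3 to C9, C9 to C4 and C4 to C2, and these atoms make up one ring. C2, C5 and the three methylene groups make up the other ring. C2 and C5 are the two stereocentres drawn in the product.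

The drawing gives the connections and leaves the energies and distances along the path to the calculation. For all that comes now, the level is B3LYP-D3(BJ)/def2-SVP in the gas phase, the energies are given in electronic energy and a barrier is counted from the minimum at the reactant end of the path, unless something else is named. By bond order is meant the Wiberg bond order in the IAO basis, by charge the IAO charge. The path has a single stage.

Where on the path does the transition state lie? The transition state lies at 43% of the stretch of the path in which the bonds change. The saddle point has a cis ring fusion.

How far have the two forming bonds come at the transition state? At the transition state the two forming bonds stand, on average, at 34% of their change in bond order; under 40% counts as early and over 60% as late, so it is early; the per cent of the stretch measures something else, the place on the way.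

How high does the energy stand at the transition state, counted from the reactant? The calculation puts the climb at a barrier of 20.6 kcal/mol above the minimum at the reactant end of the path, in electronic energy at B3LYP-D3(BJ)/def2-SVP in the gas phase. Beside it stands a barrier of 26.5 kcal/mol above the minimum at the reactant end of the path, in electronic energy at ωB97M-V/def2-TZVP//B3LYP-D3(BJ)/def2-SVP in the gas phase.

What separates C2 from C5 and C3 from C1 a short way beyond the transition state? 49% into the stretch of the path in which the bonds change, the electronic energy at B3LYP-D3(BJ)/def2-SVP in the gas phase stands at 19.8 kcal/mol above the minimum at the reactant end of the path; C2-C5 is 2.27 Å long (bond order 0.41), C3-C1 is 2.13 Å long (0.50).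

And how do C2-C5 and C3-C1 stand towards the close of the stretch in which the bonds change? 98% into that stretch the energy stands at -23.6 kcal/mol; C2-C5 is 1.74 Å long (bond order 0.90), C3-C1 is 1.60 Å long (0.98).

The path goes on beyond the point at 98% of that stretch: the energy there is still 16.5 kcal/mol above the minimum at the product end of the path. The whole path has a reaction energy that comes to -40.1 kcal/mol between the minima at the two ends of the path, in electronic energy at B3LYP-D3(BJ)/def2-SVP in the gas phase.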